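`CC(C)(C)[O:2][C:7](=O)[N:4]1[CH2:8][CH2:5][CH:3]([S@+:6]([O-])c2ncnc3c2cnn3-c2ccc(S(C)(=O)=O)cc2)[CH2:1][CH2:9]1`

We begin with the rings: a piperidine ring and a fused pyrazolopyrimidine, joined through a sulfinyl sulfur, S6, that bonds to C3 of the piperidine and to a pyrimidine carbon, while a pyrazole nitrogen of the fused system carries a benzene ring with a methylsulfonyl group at its para position. We put it on the board: `CC(C)(C)[O:2][C:7](=O)[N:4]1[CH2:8][CH2:5][CH:3]([S@+:6]([O-])c2ncnc3c2cnn3-c2ccc(S(C)(=O)=O)cc2)[CH2:1][CH2:9]1`. Our eye goes to the loop C8-C5-C3-C1-C9-N4. The motion is a piperidine ring passing out of its chair. On that loop, C3 stands opposite N4, with C5 and C1 beside C3, and C8 and C9 beside N4. C3 holds the sulfinyl group with its oxygen and its whole aromatic arm, and N4 holds the carbonyl carbon C7, which continues through O2 to a tert-butyl group. The source of both geometries and energies is OrbMol v2 (a neural network potential). Now we ask our questions on the board. How does S6 sit on C3 at the start, and what form does the ring reach? Do the bonds around N4 stay in one plane as the ring moves? Does the carbamate stay flat about C7-N4 at the top of the climb? How deep is the ring's pucker at each stage? We take these in turn. The chair is the one in which S6 on C3 is equatorial. The two minima are a chair and a boat-like form. In the chair the total of the bond angles around N4 is about 360°, at the transition state 360°, in the boat-like form about 360°. At the transition state the departure from flat about C7-N4 comes to about 0°. The potential was fitted to ωB97M-V in def2-TZVPD. The total pucker of the ring is 0.56 Å in the chair, 0.59 Å at the saddle and 0.74 Å in the boat-like form. Now we turn to the energy profile along this path. Barriers start from the starting minimum, as gas-phase electronic energy. Going up from the chair, the ring crosses a 7.0 kcal/mol barrier. The barrier belongs to one starting conformer. The end lies 3.1 kcal/mol above the start. The same profile gives a barrier of 3.9 kcal/mol for the way back. This is the first leg of a ring inversion; the way on to the other chair was not computed.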